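`C=C[C:1](C(=O)OC)=[N+:2]=[N-:4].N#C[C:6](C#N)=[CH2:5]`

Groups on the reacting atoms, straight off the drawing: a vinyl group and a methyl ester on C1, two cyano groups on C6, two hydrogens on C5, in `C=C[C:1](C(=O)OC)=[N+:2]=[N-:4].N#C[C:6](C#N)=[CH2:5]>>C=C[C@@:1]1(C(=O)OC)[N:2]=[N:4][CH2:5][C:6]1(C#N)C#N`.

As drawn, from left to right, this step is a 1,3-dipolar cycloaddition of a diazo compound to an alkene.

On the left, `C=C[C:1](=[N+:2]=[N-:4])C(=O)OC` is the diazo compound. Its carbon C1 is double-bonded to N2, and N2 is double-bonded to the terminal nitrogen N4, with a formal plus charge on N2 and a formal minus charge on N4. The vinyl group is joined to C1 through one end of its carbon-carbon double bond, and the ester is joined to C1 through its carbonyl carbon. The other molecule, `[CH2:5]=[C:6](C#N)C#N`, is the alkene, with C5 and C6 as the two ends of its double bond and C5 as a methylene end.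

On the right, `C=C[C@@:1]1(C(=O)OC)[N:2]=[N:4][CH2:5][C:6]1(C#N)C#N` is one neutral molecule with no formal charges, and every atom of both starting molecules is in it. Its five-membered ring runs C1, N2, N4, C5, C6 and back to C1, with a double bond between the two nitrogens. Two bonds form: C1-C6 joins the diazo carbon to the carbon with the cyano groups, and N4-C5 joins the terminal nitrogen to the methylene end. C1-N2 drops to a single bond. C6-C5 drops to a single bond as well. C1 now has four different neighbours: the vinyl carbon, the carbonyl carbon, N2 and C6. The product is drawn with one configuration at that centre.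

The comparison is of electronic energies in the gas phase; each reaction energy is taken between the separate, relaxed molecules of the two sides; the geometries come from B3LYP-D3(BJ)/def2-SVP and stay the same at both levels.

At B3LYP-D3(BJ)/def2-SVP this step's reaction energy is -12.5 kcal/mol; at ωB97M-V/def2-TZVP it is -20.3 kcal/mol: a shift of -7.8 kcal/mol.

Within the class, over 719 counted steps, the median shift is -5.9 kcal/mol and eight of ten fall between -7.4 kcal/mol and -4.4 kcal/mol; this step is among those counted and lies under that span.

As to a further step of the class, the estimate of the reaction energy at ωB97M-V/def2-TZVP is the value at B3LYP-D3(BJ)/def2-SVP less 5.9 kcal/mol, allowing 1.5 kcal/mol, as far as that span reaches from the median; that margin is on the change of level alone.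

This step by the rule: -12.5 kcal/mol less 5.9 kcal/mol comes to -18.4 kcal/mol; at ωB97M-V/def2-TZVP the calculation gives -20.3 kcal/mol, a gap of 1.9 kcal/mol, outside the margin.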